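The forecaster saw the drawn structures, the bonds that change, the level and the medium, and it saw no number of the calculation. The step as drawn runs `C/C(C1CCC1)=[C:4]1/[CH2:8][C:7](=O)[O:9]1>>CC(C1CCC1)=[C:4]=[O:9].O=[C:7]=[CH2:8]`. As drawn, from left to right, this step is a [2+2] cycloreversion of a 4-alkylidene beta-lactone to two ketenes.

Start with the drawing. The reactant is a lactone with a four-membered ring. In that ring C4 is joined to C8, C8 to C7, C7 to O9, and O9 back to C4. C8 is the ring methylene. C7 bears the carbonyl oxygen and the ring oxygen, so it is the carbon of the ester group. C4 carries the exocyclic double bond, and the outer carbon of that double bond bears a methyl group and a cyclobutyl group. No bond of the cyclobutyl group breaks as drawn.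

Two ring bonds break in this step, C8-C4 and C7-O9. C8-C7 rises to a double bond, and O9-C4 rises to a double bond. C8 and C7 leave in the unsubstituted ketene, with the carbonyl oxygen still on C7. C4 and O9 stay in the other ketene, which keeps the methyl and cyclobutyl groups. The lactone ring is gone on the product side.

The forecaster reasoned that small lactones would split into two unsaturated pieces only slowly. It thought that high temperature would be needed. The forecaster assumed that no catalyst or acid would help. The forecaster expected the gain in entropy to be small at the transition state, because the two fragments would still be unseparated there. From all this the forecaster concluded with a guessed free-energy barrier for the step. At the transition state the forecaster pictured both ring bonds as stretched. It expected C8-C4 to be somewhat longer than C7-O9 there. The forecaster pictured the four ring atoms passing their electrons into two new double bonds, one carbon-carbon and one carbon-oxygen, each in a cumulated system. It reasoned that neither of these would be complete at the transition state. It therefore expected a transition state roughly midway between reactant and products.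

Now for the calculation. What follows is free energy (low modes after Grimme, 1 atm) at ωB97M-V/def2-TZVP on geometries from B3LYP-D3(BJ)/def2-SVP in the gas phase wherever nothing else is named, with each barrier counted from the reactant at its lowest located minimum. How high is the climb from the lactone? The computed step has a barrier in free energy (low modes after Grimme, 1 atm) above the reactant at its lowest located minimum at ωB97M-V/def2-TZVP//B3LYP-D3(BJ)/def2-SVP in the gas phase that comes to 50.8 kcal/mol. The blind forecast of 49.0 kcal/mol for the barrier in free energy (low modes after Grimme, 1 atm) above the reactant at its lowest located minimum at ωB97M-V/def2-TZVP//B3LYP-D3(BJ)/def2-SVP in the gas phase came out 1.8 kcal/mol too low, which counts as a hit. Across the whole step comes a reaction energy in free energy (low modes after Grimme, 1 atm) between the separate, relaxed molecules of the two sides at ωB97M-V/def2-TZVP//B3LYP-D3(BJ)/def2-SVP in the gas phase that comes to 13.4 kcal/mol.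

Next come the two ring bonds that break. The optimised structures have C8-C4 at 1.51 Å at the reactant end of the path and C8-C4 at 1.64 Å at the transition state. The forecast of 2.20 Å for C8-C4 came out 0.56 Å too long. For the acyl carbon-oxygen bond, the path has C7-O9 at 1.39 Å at the reactant end of the path and C7-O9 at 2.46 Å at the transition state. The forecast of 2.02 Å for C7-O9 came out 0.44 Å too short.

How far has each bond come at the top of the climb? The charges are IAO charges and the bond orders are of Wiberg's kind, in the IAO basis, at B3LYP-D3(BJ)/def2-SVP. The saddle point shows a C8-C4 bond order of 0.73 at the transition state and a C7-O9 bond order of 0.15. The other two ring bonds have a C8-C7 bond order of 1.20 and an O9-C4 bond order of 1.44. The path has a single stage, and along the path C7-O9 changes before C8-C4. C8-C4 has made 27% of its change in bond order at the transition state, and C7-O9 has made 86% of its change in bond order. The two breaking bonds come out with a synchronicity of 0.48 at the transition state. On average the two breaking bonds stand at 56% of their change in bond order at the transition state. The blind forecast that the transition state would be central holds: the transition state is central.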